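`Clc1ccc([CH:6]=[N+:3]=[N-:7])cc1.c1coc([C:5]#[CH:8])c1`

Five atoms make up the ring in which the bonds change: C6, N3 and N7 from one molecule, C5 and C8 from the other. Take nothing on trust, and begin with what is drawn. The reaction reads `Clc1ccc([CH:6]=[N+:3]=[N-:7])cc1.c1coc([C:5]#[CH:8])c1>>Clc1ccc([C@@H:6]2[N:3]=[N:7][C:5](c3ccco3)=[CH:8]2)cc1`. The step drawn here, read from left to right, is a 1,3-dipolar cycloaddition of a diazo compound to an alkyne.

Check the drawing atom by atom. On the left, C6 carries a hydrogen and the chlorinated benzene ring, and it is bonded to N3, which is bonded in turn to the terminal N7. In the second molecule, C5 carries the furan ring, C8 carries a hydrogen, and a triple bond joins the two. On the right, C6 is bonded to C8 and N7 is bonded to C5, so two bonds form and a ring closes. C6-N3 drops to a single bond. C8-C5, triple on the left, stands double on the right. C6 now has four different neighbours: a hydrogen, the benzene ring, N3 and C8.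

That much can be read off the page, and a drawing carries no energies. A number is worth only what its footing is worth, so the footing comes now. Unless something else is named, an energy here is an electronic energy at B3LYP-D3(BJ)/def2-SVP in the gas phase and a barrier is counted from the complex of the two partners. The bond orders are of Wiberg's kind, in the IAO basis.

Take C6 and C8, then N7 and C5. How far apart do they stand near the start of the stretch in which the bonds change, and at what energy? In the calculation, once 4% of the stretch of the path in which the bonds change lies behind, the electronic energy at B3LYP-D3(BJ)/def2-SVP in the gas phase has come to 11.9 kcal/mol above the complex of the two partners; C6-C8 measures 2.55 Å (bond order 0.08), N7-C5 measures 2.64 Å (0.05).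

Where does the transition state lie? Along the computed path, the transition state is reached at 31% of the stretch of the path in which the bonds change.

How high does it stand? The calculation finds an 18.1 kcal/mol barrier at B3LYP-D3(BJ)/def2-SVP in the gas phase, in electronic energy, above the complex of the two partners. Beside it stands a 19.4 kcal/mol barrier at ωB97M-V/def2-TZVP//B3LYP-D3(BJ)/def2-SVP in the gas phase, in electronic energy, above the complex of the two partners.

How far have the two forming bonds come at that state, by the yardstick of bond order? At the transition state the two forming bonds stand, on average, at 26% of their change in bond order; under 40% counts as early and over 60% as late, so it is early; the per cent of the stretch measures something else, the place on the way. The path runs in one stage.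

Look again at C6-C8 and N7-C5. What do they measure at a point on the far side of the transition state? On the computed path, once 51% of the stretch of the path in which the bonds change lies behind, the electronic energy at B3LYP-D3(BJ)/def2-SVP in the gas phase has come to 10.6 kcal/mol above the complex of the two partners; C6-C8 measures 1.93 Å (bond order 0.65), N7-C5 measures 2.18 Å (0.48).

The point at 51% of that stretch is not the path's end: its energy stands 52.7 kcal/mol above the minimum at the product end of the path. The step as drawn carries a -42.1 kcal/mol reaction energy at B3LYP-D3(BJ)/def2-SVP in the gas phase, in electronic energy, between the minima at the two ends of the path.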